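`N1(CCN/N=[CH:8]/[c:5]2ccc[cH:11][c:4]2-[c:1]2[c:7](ccc[cH:10]2)[O:9]C)CCC[C@H](C(=O)O)C1`

A pair of benzene rings, joined directly by the single bond C1-C4, forms the core of this molecule: `N1(CCN/N=[CH:8]/[c:5]2ccc[cH:11][c:4]2-[c:1]2[c:7](ccc[cH:10]2)[O:9]C)CCC[C@H](C(=O)O)C1`. The motion is a biaryl-type turn through the plane. The first ring carries its substituent at C7 and the second ring carries its substituent at C5, each on a carbon bonded to an end of the axis. Next to the axis, C5 bears an alkene or imine carbon, C11 bears a hydrogen, C7 bears a methoxy group and C10 bears a hydrogen. Behind the energies and coordinates stands the neural network potential OrbMol v2. The side arm on C5 is long: C8 carries the hydrogen H8 and a double bond to a nitrogen, which continues through a further nitrogen and an ethylene link to the nitrogen of a piperidine ring, and that ring bears a carboxylic acid group on a stereogenic carbon. The group joined through C5-C8 turns as well. The methoxy group places O9 on the edge of the first ring, and H11 sits on C11 of the second ring. In the flat form C7 lines up with C11, and C10 with C5. Both edges of the molecule meet in that passage. Which edge carries the tighter contact, and how tight is it? How far from the plane do the minima lie? Does the axis bond stretch on the way through, and does the angle at C1 open? How much energy does the passage cost, and do the minima differ in energy? The geometry along the path answers the first of these questions. The twist of one ring against the other reads 6° at the saddle point, against about 60° in the first minimum and about 70° in the second minimum. The torsion angle C7-C1-C4-C5 is -173° in the transition state. Where C7 passes C11, the nearest approach is O9···H11 at 1.95 Å. On the edge where C10 faces C5, the closest contact at the saddle point is H10···H8 at 1.90 Å. C1-C4 moves from 1.49 Å in the first minimum to 1.51 Å at the saddle point and to 1.49 Å in the second minimum. The angle C7-C1-C4 reads 125° at the saddle point, against 122° in the first minimum and 121° in the second minimum. The potential mimics ωB97M-V/def2-TZVPD. The energies complete the walk along the path. Gas-phase electronic energy is meant, measured from the starting minimum. The passage demands a climb of 19.0 kcal/mol to the saddle point. The barrier rests on one initial conformer. The end minus the start comes to 0.9 kcal/mol, and the two count as level. Only this passage was computed, not the one that brings C7 past C5.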